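`COc1cccc([C:3](=O)[O:9]/[CH:4]=[CH:1]\[C:6](C)=[O:5])c1`

Start with the left-hand molecule. An aryl carbonyl carbon, C3, whose benzene ring carries a methoxy group meta to it, sits on the oxygen O9, and O9 sits on C4, a vinyl carbon with one hydrogen. Next to C4 stands C1, also with one hydrogen, and C1 carries C6, a ketone carbon that bears a methyl group and the carbonyl oxygen O5. As drawn, O9 and C6 stand on the same side of the double bond C1-C4. The reaction as drawn is `COc1cccc([C:3](=O)[O:9]/[CH:4]=[CH:1]\[C:6](C)=[O:5])c1>>COc1cccc([C:3](=O)[O:5]/[C:6](C)=[CH:1]\[CH:4]=[O:9])c1`. The step drawn here, read from left to right, is a 1,5-shift of an acyl group between the two oxygens of an enol ester of a 1,3-dicarbonyl compound.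

The reacting chain runs O9, C4, C1, C6, O5, with C3 bonded to O9 at one end and O5 carrying no acyl group at the other. O5-C3 forms and O9-C3 breaks, so C3 changes oxygens. It keeps its aryl ring and its own carbonyl oxygen, which has no label and stays double-bonded to C3. Along the chain, C6-C1 rises to a double bond and C4-O9 rises to a double bond. O5-C6 drops to a single bond, and C1-C4 drops to a single bond. C1 and C4 each keep their hydrogen, the methyl group stays on C6, and the methoxy-bearing ring is the one ring in both molecules, with none of its bonds on the list of changes. The two molecules are isomers. What is new in `COc1cccc([C:3](=O)[O:5]/[C:6](C)=[CH:1]\[CH:4]=[O:9])c1` is an aldehyde at C4, with O9 as its oxygen, and an enol carbon C6 that bears the acyl group through O5, with O5 and C4 on the same side of the new double bond.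

B3LYP-D3(BJ)/def2-SVP, gas phase, for energies, geometries and harmonic frequencies alike; in this class one molecule passes through the saddle point, and both barriers count from the reactant at its lowest located minimum. The energy that vibrations keep at absolute zero, the zero-point energy, differs between starting point and saddle point: that difference is added. This reaction's barrier: 20.8 kcal/mol in electronic energy, 19.7 kcal/mol with zero-point energy; the correction is -1.1 kcal/mol. In the 213 reactions counted for this class the median correction is -0.5 kcal/mol, four in five from -0.9 kcal/mol to -0.3 kcal/mol. A margin of 0.4 kcal/mol around the electronic barrier less 0.5 kcal/mol took in at least four in five of these reactions: keep it for a further reaction. Here: 20.8 kcal/mol less 0.5 kcal/mol leaves 20.3 kcal/mol, against 19.7 kcal/mol computed: 0.6 kcal/mol apart, outside the margin.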